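`CO[c:7]1[cH:6][cH:1]o[cH:2]1.c1cc(C[CH:5]=[O:4])co1`

I start with the ring of six atoms in which the bonds change: C2, C7, C6, C1, O4 and C5. Here is the step as drawn: `CO[c:7]1[cH:6][cH:1]o[cH:2]1.c1cc(C[CH:5]=[O:4])co1>>CO[C:7]1=[CH:6][C@@H:1]2O[C@H:2]1[C@H:5](Cc1ccoc1)[O:4]2`. The step drawn here, read from left to right, is a hetero-Diels-Alder reaction of a diene with a heterodienophile. C2-C5 forms, and C1-O4 forms. C7-C6 gains double-bond character. C5-O4 drops to a single bond. Now the open questions. How high is the barrier of this saddle point? Which number do I call the barrier? How far does that number move with the kind of energy, with the level and with the medium? And where does the step lead?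

I fix my terms now: the level is ωB97M-V/def2-TZVP//B3LYP-D3(BJ)/def2-SVP in the gas phase, the energies are given in electronic energy and a barrier is counted from the separated molecules, unless something else is named. The calculation gives this saddle point a 16.6 kcal/mol barrier in electronic energy above the separated molecules at ωB97M-V/def2-TZVP//B3LYP-D3(BJ)/def2-SVP in the gas phase. That is my starting number. I take the kinds of energy one at a time.

With zero-point energy in, I write down a 19.0 kcal/mol barrier in electronic energy with zero-point energy above the separated molecules at ωB97M-V/def2-TZVP//B3LYP-D3(BJ)/def2-SVP in the gas phase. Enthalpy is next, and I note an 18.0 kcal/mol barrier in enthalpy above the separated molecules at ωB97M-V/def2-TZVP//B3LYP-D3(BJ)/def2-SVP in the gas phase. Then free energy: the calculation yields a 33.7 kcal/mol barrier in free energy (harmonic, 1 atm) above the separated molecules at ωB97M-V/def2-TZVP//B3LYP-D3(BJ)/def2-SVP in the gas phase. Treating the low modes gives a 33.8 kcal/mol barrier in free energy (low modes after Grimme, 1 atm) above the separated molecules at ωB97M-V/def2-TZVP//B3LYP-D3(BJ)/def2-SVP in the gas phase.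

One reference remains. The standard state of a dissolved molecule is the reference concentration at which its free energy is quoted. Changing that reference gives a 31.8 kcal/mol barrier in free energy (harmonic, 1 M) above the separated molecules at ωB97M-V/def2-TZVP//B3LYP-D3(BJ)/def2-SVP in the gas phase. The same change with treated low modes gives a 31.9 kcal/mol barrier in free energy (low modes after Grimme, 1 M) above the separated molecules at ωB97M-V/def2-TZVP//B3LYP-D3(BJ)/def2-SVP in the gas phase.

Now I keep the geometries and change the level. With the saddle point and the minima on both sides kept as optimised at B3LYP-D3(BJ)/def2-SVP, the barrier in electronic energy above the separated molecules in the gas phase comes to 14.3 kcal/mol at B3LYP-D3(BJ)/def2-SVP, 23.4 kcal/mol at B3LYP/6-31G(d), 18.6 kcal/mol at B3LYP-D3(BJ)/def2-TZVP, 10.9 kcal/mol at PBE0-D3(BJ)/def2-SVP and 16.6 kcal/mol at ωB97M-V/def2-TZVP. I take the shifts one by one, each against the level of the geometry. For the smaller basis without the dispersion term, in electronic energy in the gas phase, the change from B3LYP-D3(BJ)/def2-SVP to B3LYP/6-31G(d)//B3LYP-D3(BJ)/def2-SVP raises the barrier, counted from the separated molecules, by 9.1 kcal/mol. For the triple-zeta basis, in electronic energy in the gas phase, the change from B3LYP-D3(BJ)/def2-SVP to B3LYP-D3(BJ)/def2-TZVP//B3LYP-D3(BJ)/def2-SVP raises the barrier, counted from the separated molecules, by 4.3 kcal/mol. For the other functional, in electronic energy in the gas phase, the change from B3LYP-D3(BJ)/def2-SVP to PBE0-D3(BJ)/def2-SVP//B3LYP-D3(BJ)/def2-SVP lowers the barrier, counted from the separated molecules, by 3.4 kcal/mol.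

The continuum models come last. I go through them in turn. Going from the gas phase to a conductor-like polarizable continuum model of acetonitrile at B3LYP-D3(BJ)/def2-SVP, in electronic energy, moves the barrier, counted from the separated molecules, by 0.7 kcal/mol: the two values count as about the same. Going from the gas phase to the SMD (solvation model based on density) continuum model of acetonitrile at B3LYP-D3(BJ)/def2-SVP, in electronic energy, moves the barrier, counted from the separated molecules, by 0.4 kcal/mol: the two values count as about the same. Going from the gas phase to a conductor-like polarizable continuum model of toluene at B3LYP-D3(BJ)/def2-SVP, in electronic energy, moves the barrier, counted from the separated molecules, by 0.4 kcal/mol: the two values count as about the same. Going from the gas phase to the SMD (solvation model based on density) continuum model of toluene at B3LYP-D3(BJ)/def2-SVP, in electronic energy, moves the barrier, counted from the separated molecules, by 0.5 kcal/mol: the two values count as about the same.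

Now the end of the path. I note a reaction energy of 7.7 kcal/mol in electronic energy between the minima at the two ends of the path at B3LYP-D3(BJ)/def2-SVP in the gas phase. I also note a reaction energy of 1.7 kcal/mol in electronic energy between the minima at the two ends of the path at ωB97M-V/def2-TZVP//B3LYP-D3(BJ)/def2-SVP in the gas phase.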